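Exam question: for the step `Br/[CH:3]=[CH:1]/[CH:9]=[CH2:4].N#Cc1cccc([CH:7]=[O:2])c1>>N#Cc1cccc([C@H:7]2[CH2:4][CH:9]=[CH:1][C@@H:3](Br)[O:2]2)c1`, how high is the barrier, and how far does that number differ from level to level when the structures are optimised at one level and the energies are taken at others?

Two bonds have to be made, C4-C7 and C3-O2. What gives way are double bonds: C7-O2, C4-C9 and C1-C3 each drop to a single bond, while C9-C1 rises to a double bond. C4 is the methylene end of the diene and C3 its carbon bearing bromine. C7 is the carbonyl carbon on the ring with the cyano group, and O2 is the carbonyl oxygen. The ring of the product runs O2, C3, C1, C9, C4, C7, six atoms in all.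

The step drawn here, read from left to right, is a hetero-Diels-Alder reaction of a diene with a heterodienophile.

The saddle point and the minima on both sides were optimised at B3LYP-D3(BJ)/def2-SVP; every other level here is a single point on those geometries. At the saddle point the reacting atoms form a ring of six atoms, and its shape is endo. Two questions are open. What does each other level do to the barrier, and what barrier stands at each level?

Unless something else is named, an energy here is an electronic energy at B3LYP-D3(BJ)/def2-SVP in the gas phase and a barrier is counted from the separated molecules.

Take first the two levels that keep the basis set of the geometry's own level. Set against B3LYP-D3(BJ)/def2-SVP, PBE0-D3(BJ)/def2-SVP//B3LYP-D3(BJ)/def2-SVP lowers the barrier, counted from the separated molecules, by 2.6 kcal/mol; both barriers are in electronic energy in the gas phase. Next, set against B3LYP-D3(BJ)/def2-SVP, ωB97X-D/def2-SVP//B3LYP-D3(BJ)/def2-SVP raises the barrier, counted from the separated molecules, by 3.1 kcal/mol; both barriers are in electronic energy in the gas phase. Now the two levels with the other basis set. Set against B3LYP-D3(BJ)/def2-SVP, M06-2X/def2-TZVP//B3LYP-D3(BJ)/def2-SVP raises the barrier, counted from the separated molecules, by 4.5 kcal/mol; both barriers are in electronic energy in the gas phase. Finally, set against B3LYP-D3(BJ)/def2-SVP, ωB97M-V/def2-TZVP//B3LYP-D3(BJ)/def2-SVP raises the barrier, counted from the separated molecules, by 4.4 kcal/mol; both barriers are in electronic energy in the gas phase.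

The barriers themselves come in the same order of levels, opening with the geometry's own. The starting point is a barrier that comes to 19.1 kcal/mol in electronic energy above the separated molecules at B3LYP-D3(BJ)/def2-SVP in the gas phase. Then comes a barrier that comes to 16.5 kcal/mol in electronic energy above the separated molecules at PBE0-D3(BJ)/def2-SVP//B3LYP-D3(BJ)/def2-SVP in the gas phase. Next stands a barrier that comes to 22.2 kcal/mol in electronic energy above the separated molecules at ωB97X-D/def2-SVP//B3LYP-D3(BJ)/def2-SVP in the gas phase. The first level with the other basis set delivers a barrier that comes to 23.6 kcal/mol in electronic energy above the separated molecules at M06-2X/def2-TZVP//B3LYP-D3(BJ)/def2-SVP in the gas phase. The series closes with a barrier that comes to 23.5 kcal/mol in electronic energy above the separated molecules at ωB97M-V/def2-TZVP//B3LYP-D3(BJ)/def2-SVP in the gas phase.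

One question remains: how do the two open starting molecules stand against the ring at each level? The calculation finds a reaction energy of -27.6 kcal/mol in electronic energy between the separate, relaxed molecules of the two sides at B3LYP-D3(BJ)/def2-SVP in the gas phase. Then comes a reaction energy of -35.0 kcal/mol in electronic energy between the separate, relaxed molecules of the two sides at PBE0-D3(BJ)/def2-SVP//B3LYP-D3(BJ)/def2-SVP in the gas phase. Next stands a reaction energy of -31.6 kcal/mol in electronic energy between the separate, relaxed molecules of the two sides at ωB97X-D/def2-SVP//B3LYP-D3(BJ)/def2-SVP in the gas phase. The third single point delivers a reaction energy of -27.6 kcal/mol in electronic energy between the separate, relaxed molecules of the two sides at M06-2X/def2-TZVP//B3LYP-D3(BJ)/def2-SVP in the gas phase. The series closes with a reaction energy of -27.8 kcal/mol in electronic energy between the separate, relaxed molecules of the two sides at ωB97M-V/def2-TZVP//B3LYP-D3(BJ)/def2-SVP in the gas phase.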